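The question is how high the barriers are on the four paths by which `CO/[CH:9]=[CH:5]/[CH:1]=[CH2:3]` and `C/[CH:2]=[CH:7]/[N+](=O)[O-]` join into a six-membered ring, and how their transition states compare.

In the diene the methoxy group sits on C9, at one end of the chain C9, C5, C1, C3, and C3 is a plain methylene end. In the other molecule, C7 carries the nitro group and C2 carries a methyl group. Two new carbon-carbon bonds must close the ring, and the ends can pair in two ways. On the meta paths C3-C7 and C9-C2 form, giving `CO[C@H:9]1[CH:5]=[CH:1][CH2:3][C@H:7]([N+](=O)[O-])[C@H:2]1C` on the exo meta path; the methyl-bearing carbon then stands next to the methoxy-bearing one. On the ortho paths C3-C2 and C9-C7 form, giving `CO[C@H:9]1[CH:5]=[CH:1][CH2:3][C@H:2](C)[C@H:7]1[N+](=O)[O-]` on the endo ortho path; the nitro-bearing carbon then stands next to the methoxy-bearing one. In all four, C1-C5 rises to a double bond, while C3-C1, C5-C9 and C7-C2 each drops to a single bond. Each pairing comes in an exo and an endo form, and the reacting atoms form a ring of six atoms at every transition state.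

The forecaster reasoned that the methoxy group would place the largest donor coefficient on C3. It reasoned that the nitro group would place the largest acceptor coefficient on C2. The forecaster expected the best orbital match to pair C3 with C2 and C9 with C7, and it expected the meta paths to lie distinctly higher whether endo or exo. The forecaster thought that an endo nitro group would gain some stabilization over the diene. The forecaster expected the barriers to rise in the order endo ortho, exo ortho, endo meta, exo meta.

Barriers are counted from the separated molecules; unless something else is named they are given in electronic energy, in the gas phase, at ωB97M-V/def2-TZVP//B3LYP-D3(BJ)/def2-SVP. On the four barriers: the blind forecast that the barriers would rise in the order the endo ortho path, the exo ortho path, the endo meta path and the exo meta path holds as far as the calculation tells them apart: in rising order of the barrier in electronic energy above the separated molecules at ωB97M-V/def2-TZVP//B3LYP-D3(BJ)/def2-SVP in the gas phase: the endo ortho path, 14.4 kcal/mol, and the exo ortho path, 14.8 kcal/mol, about the same; the exo meta path, 17.7 kcal/mol, and the endo meta path, 18.5 kcal/mol, about the same.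

Within the ortho pair, the barrier in electronic energy above the separated molecules at ωB97M-V/def2-TZVP//B3LYP-D3(BJ)/def2-SVP in the gas phase of the endo ortho path and that of the exo ortho path lie 0.4 kcal/mol apart, which counts as about the same. The endo ortho path and the exo ortho path lie too close to name a winner. Between the two pairings, the barrier in electronic energy above the separated molecules at ωB97M-V/def2-TZVP//B3LYP-D3(BJ)/def2-SVP in the gas phase of the endo ortho path lies 3.3 kcal/mol below that of the exo meta path. The barrier in electronic energy above the separated molecules at ωB97M-V/def2-TZVP//B3LYP-D3(BJ)/def2-SVP in the gas phase of the endo meta path lies 4.1 kcal/mol above that of the endo ortho path.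

The transition states are the next part of the answer, and here by bond order is meant the Wiberg bond order in the IAO basis, at B3LYP-D3(BJ)/def2-SVP. The transition state is early in all four paths.

The exo meta structure has C3-C7 and C9-C2 as its new bonds. C9-C2 at the transition state of the exo meta path, 2.18 Å, is shorter than C3-C7, 2.27 Å. C3-C7 has made 33% of its change in bond order at the transition state of the exo meta path, and C9-C2 has made 38% of its change in bond order.

The endo meta structure has C3-C7 and C9-C2 as well. C3-C7 at the transition state of the endo meta path, 2.19 Å, and C9-C2, 2.22 Å, are about the same. C3-C7 has made 36% of its change in bond order at the transition state of the endo meta path, and C9-C2 has made 37% of its change in bond order. By that measure, at the transition state of the endo meta path, C9-C2 and C3-C7 are about equally far along.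

The two ortho structures have C3-C2 and C9-C7 as their new bonds. C3-C2 at the transition state of the endo ortho path, 2.01 Å, is shorter than C9-C7, 2.63 Å. C3-C2 has made 50% of its change in bond order at the transition state of the endo ortho path, and C9-C7 has made 16% of its change in bond order. Read from the bond orders, at the transition state of the endo ortho path, C3-C2 is further along than C9-C7.

The exo ortho structure comes next. C9-C7 at the transition state of the exo ortho path, 2.71 Å, is longer than C3-C2, 2.01 Å. C3-C2 has made 48% of its change in bond order at the transition state of the exo ortho path, and C9-C7 has made 15% of its change in bond order. Here too the bond orders speak: at the transition state of the exo ortho path, C3-C2 is further along than C9-C7.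

There remain the four products. In rising order of the reaction energy in electronic energy between the separate, relaxed molecules of the two sides at ωB97M-V/def2-TZVP//B3LYP-D3(BJ)/def2-SVP in the gas phase: the exo meta path, -44.1 kcal/mol, and the exo ortho path, -44.1 kcal/mol, and the endo meta path, -43.5 kcal/mol, about the same; the endo ortho path, -41.8 kcal/mol.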